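Start with the groups on the reacting atoms, as they are drawn: `C/[N:8]=[N+:1](\C)[N-:2]C(=O)C(F)(F)F.C[C:9](CC#N)=[CH2:4]>>C[N:8]1[N:1](C)[N:2](C(=O)C(F)(F)F)[C@:9](C)(CC#N)[CH2:4]1`. The step drawn here, read from left to right, is a 1,3-dipolar cycloaddition of an azimine to an alkene.

In the azimine, three nitrogens form a chain. N8, at one end, bears a methyl group and is drawn with a double bond to N1, the middle nitrogen, which carries a second methyl group and the formal positive charge. N2, at the other end, carries the formal negative charge and is bonded to a carbonyl carbon, and that carbon bears a trifluoromethyl group. In the alkene, C4 is a bare methylene end with two hydrogens. C9, joined to C4 by the double bond, bears a methyl group and a methylene group that carries the cyano group.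

Two bonds form between the molecules. N8-C4 joins the terminal nitrogen N8 to the methylene end of the alkene, and N2-C9 joins the acylated nitrogen to the substituted alkene carbon. N8-N1 drops to a single bond, and C4-C9 drops to a single bond. The product has a new ring of five atoms, three nitrogens in a row and two carbons, and it carries no formal charge. C9 is now a stereocentre, drawn with one configuration.

The two barriers are taken from the separated molecules; one level serves throughout, B3LYP-D3(BJ)/def2-SVP in the gas phase, for geometries and harmonic frequencies too; in this class two molecules meet at the saddle point. This step's numbers are for its endo transition state. Vibrations keep half a quantum each even at absolute zero: the zero-point energy; its change on the way to the saddle point goes into the barrier. This step has an electronic barrier of 6.8 kcal/mol; with zero-point energy it stands at 8.2 kcal/mol: a correction of +1.4 kcal/mol. Among 198 steps of this class the correction runs from +1.2 kcal/mol to +2.0 kcal/mol in four cases of five, with +1.6 kcal/mol as its median; the step told here lies inside that range. With only the electronic barrier of a further step in hand: add 1.6 kcal/mol, keep 0.4 kcal/mol as margin; at least four of five counted steps lay inside. 6.8 kcal/mol plus 1.6 kcal/mol makes 8.4 kcal/mol; computed: 8.2 kcal/mol; the gap, 0.2 kcal/mol, lies inside the margin. With the geometries unchanged, a better level, ωB97M-V/def2-TZVP, gives this step an electronic barrier of 15.9 kcal/mol.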